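Both paths start from the same two molecules, `C/[N+:4]([O-:3])=[CH:1]/c1cccc(Cl)c1` and `CS[C:2]#[CH:9]`. In one molecule C1 carries the chlorophenyl ring and a hydrogen and is double-bonded to N4. N4 carries a methyl group and O3, with a positive formal charge on N4 and a negative one on O3. In the other molecule a triple bond joins C2, which carries the methylthio group, to C9, which carries a hydrogen. Both paths use the same pair of ends, C1 and O3, and the same pair of alkyne carbons. Each drawn product has a five-membered ring of C1, N4, O3, C2 and C9. In each product C1-N4 drops to a single bond, and C2-C9, drawn triple in the reactant, is drawn double.

What has to be known, then, is where the paths part: which alkyne carbon meets which end? The substituted carbon at oxygen path joins C1 to C9 and O3 to C2: `C/[N+:4]([O-:3])=[CH:1]/c1cccc(Cl)c1.CS[C:2]#[CH:9]>>CS[C:2]1=[CH:9][C@@H:1](c2cccc(Cl)c2)[N:4](C)[O:3]1`. The substituted carbon at carbon path swaps the partners and joins C1 to C2 and O3 to C9: `C/[N+:4]([O-:3])=[CH:1]/c1cccc(Cl)c1.CS[C:2]#[CH:9]>>CS[C:2]1=[CH:9][O:3][N:4](C)[C@H:1]1c1cccc(Cl)c1`. Two bonds form in each path, and the methylthio group ends up beside O3 in one product and beside C1 in the other. The drawings leave the real questions open. How far have the new bonds come at each transition state? How high is each barrier above the common zero? Does anything in the transition states set the paths apart?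

Progress along a bond needs a scale, and here bond orders are Wiberg bond orders in the IAO basis, at B3LYP-D3(BJ)/def2-SVP. Take the substituted carbon at oxygen path. What has happened to its two new bonds at the saddle point? In the calculation, C1-C9 has made 38% of its change in bond order at the transition state of the substituted carbon at oxygen path, and O3-C2 has made 27% of its change in bond order. The same question goes to the substituted carbon at carbon path, where the partners are swapped. Here C1-C2 has made 29% of its change in bond order at the transition state of the substituted carbon at carbon path, and O3-C9 has made 36% of its change in bond order.

These shares say how the bonds stand and leave the energies open, so a convention for those comes next. The setting, unless another is named: electronic energy, ωB97M-V/def2-TZVP//B3LYP-D3(BJ)/def2-SVP, the gas phase, with a barrier measured from the separated molecules. Both paths are counted from one pair of separated molecules, and a direct comparison is therefore sound. What is the gap between the two barriers, and in which direction does it run? Going from the substituted carbon at carbon path to the substituted carbon at oxygen path raises the barrier in electronic energy above the separated molecules at ωB97M-V/def2-TZVP//B3LYP-D3(BJ)/def2-SVP in the gas phase by 2.1 kcal/mol, from 12.3 kcal/mol to 14.4 kcal/mol. On these barriers, the substituted carbon at carbon path is favoured over the substituted carbon at oxygen path, of the paths computed.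

A gap alone names no source, so each candidate needs checking in turn. Do the two transition states differ in the overall progress of their forming bonds? The mean share of their change in bond order that the two forming bonds have made at the transition state of the substituted carbon at carbon path, 33%, and that at the transition state of the substituted carbon at oxygen path, 32%, are about the same. How evenly do the two bonds form within each transition state? The synchronicity at the transition state of the substituted carbon at oxygen path, 0.82, is smaller than that at the transition state of the substituted carbon at carbon path, 0.89. Where on the path do the two saddle points stand? The transition state is early in both paths. And the two products, once relaxed? The reaction energy in electronic energy between the separate, relaxed molecules of the two sides at ωB97M-V/def2-TZVP//B3LYP-D3(BJ)/def2-SVP in the gas phase on the substituted carbon at oxygen path, -47.4 kcal/mol, is higher than that on the substituted carbon at carbon path, -48.8 kcal/mol. One check remains: how far does the gap hang on the method? For the geometry calculation itself, the barrier in electronic energy above the separated molecules at B3LYP-D3(BJ)/def2-SVP in the gas phase on the substituted carbon at oxygen path, 9.3 kcal/mol, is higher than that on the substituted carbon at carbon path, 8.0 kcal/mol.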